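`C[Si](C)(C)[C@@H:9]1[CH:8]=[N:1][CH2:7]1`

Notes to self, silyl azetine. Start with who sits where. The trimethylsilyl group sits on C9, which also carries one hydrogen and is the stereocentre as drawn. Its two ring neighbours differ: C8 is a carbon with one hydrogen, double-bonded to N1, while C7 is a methylene joined to N1 by a single bond. N1 carries no hydrogen and no substituent beyond its two ring bonds. The reactant holds a four-membered ring; the product holds none.

Written out, the step is `C[Si](C)(C)[C@@H:9]1[CH:8]=[N:1][CH2:7]1>>C[Si](C)(C)/[CH:9]=[CH:8]\[N:1]=[CH2:7]`. As drawn, from left to right, this step is a four-electron ring opening of a 1-azetine.

Reading the two sides against each other: C9-C7 breaks, and it is the only bond that does. C9-C8 rises to a double bond. N1-C7 rises to a double bond. C8-N1 drops to a single bond. These three link atoms already joined in the ring, so no new pair of atoms gets connected. The silicon group stays on C9 as drawn, and C7 stays a methylene, now at the end of an open chain with C9, C8, N1 and C7 in a row. On the right-hand side C9 is a doubly bonded carbon and the stereocentre is gone. What is open is how the path runs between these two drawings and how high it climbs.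

For these notes, energies are given in electronic energy at B3LYP-D3(BJ)/def2-SVP in the gas phase, unless something else is named, and a barrier is counted from the minimum at the reactant end of the path. Also, by bond order is meant the Wiberg bond order in the IAO basis.

The bond to watch is C9-C7. 5% into the stretch of the path in which the bonds change, the electronic energy at B3LYP-D3(BJ)/def2-SVP in the gas phase stands at 11.4 kcal/mol above the minimum at the reactant end of the path; C9-C7 is 1.76 Å long (bond order 0.92).

Where does the transition state lie? The transition state comes at 43% of the stretch of the path in which the bonds change. How high does the energy stand there, and how long is C9-C7? 43% into the stretch of the path in which the bonds change, the electronic energy at B3LYP-D3(BJ)/def2-SVP in the gas phase stands at 30.4 kcal/mol above the minimum at the reactant end of the path; C9-C7 is 2.14 Å long (bond order 0.58). This step has a barrier of 30.4 kcal/mol in electronic energy above the minimum at the reactant end of the path at B3LYP-D3(BJ)/def2-SVP in the gas phase. Beside it stands a barrier of 33.3 kcal/mol in electronic energy above the minimum at the reactant end of the path at ωB97M-V/def2-TZVP//B3LYP-D3(BJ)/def2-SVP in the gas phase.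

Where along the path does C9-C7 reach the middle of its change? C9-C7 reaches half of its change at 47% of the stretch of the path in which the bonds change. And how far have the bond changes come at the transition state? Judged by how far the bond changes have come, the transition state is central. In how many stages does the path run? The path runs in one stage.

Next look: C9-C7 once more. 99% into the stretch of the path in which the bonds change, the electronic energy at B3LYP-D3(BJ)/def2-SVP in the gas phase stands at 3.9 kcal/mol above the minimum at the reactant end of the path; C9-C7 is 2.64 Å long (bond order 0.11). The point at 99% of that stretch is not the path's end: its energy stands 10.3 kcal/mol above the minimum at the product end of the path. The step has a reaction energy in electronic energy between the minima at the two ends of the path at B3LYP-D3(BJ)/def2-SVP in the gas phase that comes to -6.4 kcal/mol.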